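Let us begin with what sits where on the board in `C=[CH:1][C:7](N)=O.N[NH:9]N>>N[CH:7]=O.C=[CH:1][N:9](N)N`. C7 is the carbonyl carbon of an amide group: it carries the oxygen and an amino group, and it is joined to C1. C1 is the inner carbon of a vinyl group, double-bonded to a methylene end. In `N[NH:9]N`, N9 is the central nitrogen of a chain of three nitrogens, with an amino group on either side, and it also carries H9. Reading across the arrow, we see that two bonds form and two break: H9-C7 forms and N9-C1 forms, while N9-H9 breaks and C7-C1 breaks. The hydrogen ends up on C7 in `N[CH:7]=O`, and the vinyl group ends up on N9 in `C=[CH:1][N:9](N)N`. The reacting atoms H9, C7, C1 and N9 make a ring of four atoms at the transition state.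

From these structures alone one would expect a hard exchange. The forecaster reasoned that a four-centre hydrogen transfer offers poor orbital overlap and that cutting a carbon-carbon bond adds to the cost, and it guessed a value for the barrier from those costs. The forecaster reasoned that the nucleophilic N9 would reach for C1 at the start. It reasoned that this contact would polarise the carbonyl and loosen C7-C1. The cleavage of C7-C1 and the arrival of the hydrogen were expected to be the hard events, coming once the contact at N9-C1 was substantial. N9-C1 should therefore change before C7-C1. The forecaster concluded that the transition state should lie late, with the expensive events concentrated near the end. The forecaster inferred that attack by nitrogen followed by hydrogen transfer and carbon-carbon rupture would make a path in two stages.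

Now we walk the path itself. The level is B3LYP-D3(BJ)/def2-SVP in the gas phase and the energies are given in electronic energy, unless something else is named; a barrier is counted from the complex of the two partners. Charges are IAO charges and bond orders are Wiberg bond orders in the IAO basis. There are four distances to watch, each with its bond order. At 25% of the stretch of the path in which the bonds change the electronic energy at B3LYP-D3(BJ)/def2-SVP in the gas phase is 43.4 kcal/mol above the complex of the two partners, with H9-C7 at 2.47 Å (bond order 0.00), N9-C1 at 1.76 Å (0.52), N9-H9 at 1.02 Å (0.88), C7-C1 at 1.68 Å (0.86).

Next we take the two bonds at C1 and ask where each one passes its midpoint. N9-C1 is half changed at 27% of the stretch of the path in which the bonds change, and C7-C1 is half changed at 51% of that stretch. As to the sequence, the blind forecast that N9-C1 would change before C7-C1 along the path holds: along the path C7-C1 lags behind N9-C1.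

Then we turn to the hydrogen, which has two bonds of its own to exchange. Along the path N9-H9 and H9-C7 change together, and N9-H9 is half changed at 92% of the stretch of the path in which the bonds change. We can also set the bonds at C1 against the hydrogen's bonds. Along the path C7-C1 changes before N9-H9. What about the shape of the whole path? The blind forecast that the path would run in two stages does not hold: the path runs in one stage.

Where along this stretch is the transition state? The transition state lies at 74% of the stretch of the path in which the bonds change. The blind forecast that the transition state would be late does not hold: judged by how far the bond changes have come, the transition state is central. We can compare the bonds in pairs at that place on the board. At the transition state, N9-C1 is further along than H9-C7, and C7-C1 is further along than N9-H9 at the transition state.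

We read the four bonds once more, now with the hydrogen and C7-C1 in view. At 75% of the stretch of the path in which the bonds change the electronic energy at B3LYP-D3(BJ)/def2-SVP in the gas phase is 71.2 kcal/mol above the complex of the two partners, with H9-C7 at 2.25 Å (bond order 0.03), N9-C1 at 1.51 Å (0.89), N9-H9 at 1.03 Å (0.81), C7-C1 at 2.44 Å (0.22). At 75% of that stretch the path is not yet at its end: the energy there lies 72.5 kcal/mol above the minimum at the product end of the path. The calculation gives a -1.3 kcal/mol reaction energy in electronic energy between the minima at the two ends of the path at B3LYP-D3(BJ)/def2-SVP in the gas phase.

How high is the climb from the complex? The climb comes out as a barrier of 71.2 kcal/mol in electronic energy above the complex of the two partners at B3LYP-D3(BJ)/def2-SVP in the gas phase. Beside it stands a barrier of 73.7 kcal/mol in electronic energy above the complex of the two partners at ωB97M-V/def2-TZVP//B3LYP-D3(BJ)/def2-SVP in the gas phase. The blind forecast of 62.0 kcal/mol for the barrier in electronic energy above the complex of the two partners at B3LYP-D3(BJ)/def2-SVP in the gas phase came out 9.2 kcal/mol too low.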